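Start with the drawing: `C/[N+:4]([O-:9])=[CH:3]/C1CC1.C[C:5](C(=O)C(F)(F)F)=[CH2:1]>>C[N:4]1[O:9][C@@:5](C)(C(=O)C(F)(F)F)[CH2:1][C@H:3]1C1CC1`. What sits on the reacting atoms? In the left partner, N4 carries a methyl group and a formal positive charge, and O9 carries a formal negative charge. C3 is double-bonded to N4 and bears a cyclopropyl ring and one hydrogen. In the right partner, C5 bears a methyl group and a trifluoroacetyl group, while C1 is a bare methylene end. Which bonds must change? C3-C1 and O9-C5 form, so a ring closes. C3-N4 drops to a single bond, and C1-C5 drops to a single bond.

The step drawn here, read from left to right, is a 1,3-dipolar cycloaddition of a nitrone to an alkene.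

The transition state in question is exo, with the carbonyl of the trifluoroacetyl group s-cis to the reacting C1-C5 double bond.

Looking at the structures alone, what would you expect for the climb? The forecaster reasoned that the strong acceptor on C5 should ease it compared with an unactivated alkene. The forecaster expected a cost from the two substituents on C5 and from the quaternary centre forming there.

And what about the energy of the whole step? The forecaster reasoned that new single bonds in place of pi bonds should release energy. The forecaster expected the weak nitrogen-oxygen bond, the quaternary carbon and the lost conjugation between ketone and alkene to give some of that back.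

Now you need a convention for the numbers. Unless something else is named, barriers are counted from the separated molecules and given in electronic energy, in the gas phase, at ωB97M-V/def2-TZVP//B3LYP-D3(BJ)/def2-SVP.

So how high is the barrier? The calculation gives a barrier of 10.7 kcal/mol at ωB97M-V/def2-TZVP//B3LYP-D3(BJ)/def2-SVP in the gas phase, in electronic energy, above the separated molecules. The blind forecast of 12.0 kcal/mol for the barrier in electronic energy above the separated molecules at ωB97M-V/def2-TZVP//B3LYP-D3(BJ)/def2-SVP in the gas phase lies 1.3 kcal/mol over the calculated value and counts as a hit.

From where else can you count? Start at the minimum at the reactant end of the path, and you have a barrier of 20.9 kcal/mol at ωB97M-V/def2-TZVP//B3LYP-D3(BJ)/def2-SVP in the gas phase, in electronic energy, above the complex of the two partners. And how far apart do the two zeros lie where the geometries were optimised? Counted from the complex of the two partners the barrier in electronic energy at B3LYP-D3(BJ)/def2-SVP in the gas phase is 14.1 kcal/mol higher than counted from the separated molecules. The depth of the complex is no sharp number here: in a double-zeta basis close partners borrow each other's basis functions, and that lowers both the complex and the transition state by a few kcal/mol against the separated molecules.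

Now keep every structure in place and change only the method. With the saddle point and the minima on both sides kept as optimised at B3LYP-D3(BJ)/def2-SVP, the barrier in electronic energy above the separated molecules in the gas phase comes to 3.2 kcal/mol at B3LYP-D3(BJ)/def2-SVP, 6.0 kcal/mol at M06-2X/6-31G(d), 12.6 kcal/mol at M06-2X/def2-TZVP, 8.5 kcal/mol at PBE0-D3(BJ)/def2-TZVP and 10.7 kcal/mol at ωB97M-V/def2-TZVP. Take the shifts one at a time. In electronic energy in the gas phase, the change from B3LYP-D3(BJ)/def2-SVP to M06-2X/6-31G(d)//B3LYP-D3(BJ)/def2-SVP raises the barrier, counted from the separated molecules, by 2.8 kcal/mol. Next, in electronic energy in the gas phase, the change from B3LYP-D3(BJ)/def2-SVP to M06-2X/def2-TZVP//B3LYP-D3(BJ)/def2-SVP raises the barrier, counted from the separated molecules, by 9.4 kcal/mol. The last of the three is this: in electronic energy in the gas phase, the change from B3LYP-D3(BJ)/def2-SVP to PBE0-D3(BJ)/def2-TZVP//B3LYP-D3(BJ)/def2-SVP raises the barrier, counted from the separated molecules, by 5.3 kcal/mol.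

What happens when you surround the molecules with a continuum? At B3LYP-D3(BJ)/def2-SVP, in electronic energy, a conductor-like polarizable continuum model of toluene in place of the gas phase raises the barrier, counted from the separated molecules, by 1.4 kcal/mol, and at B3LYP-D3(BJ)/def2-SVP, in electronic energy, the SMD (solvation model based on density) continuum model of toluene in place of the gas phase raises the barrier, counted from the separated molecules, by 2.0 kcal/mol. For the second solvent, at B3LYP-D3(BJ)/def2-SVP, in electronic energy, a conductor-like polarizable continuum model of acetonitrile in place of the gas phase raises the barrier, counted from the separated molecules, by 2.4 kcal/mol, and at B3LYP-D3(BJ)/def2-SVP, in electronic energy, the SMD (solvation model based on density) continuum model of acetonitrile in place of the gas phase raises the barrier, counted from the separated molecules, by 1.9 kcal/mol.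

Where does the step lead? The step has a -9.6 kcal/mol reaction energy at B3LYP-D3(BJ)/def2-SVP in the gas phase, in electronic energy, between the minima at the two ends of the path. The path shows a -18.2 kcal/mol reaction energy at ωB97M-V/def2-TZVP//B3LYP-D3(BJ)/def2-SVP in the gas phase, in electronic energy, between the minima at the two ends of the path. The calculation finds a -34.7 kcal/mol reaction energy at ωB97M-V/def2-TZVP//B3LYP-D3(BJ)/def2-SVP in the gas phase, in electronic energy, between the separate, relaxed molecules of the two sides. The blind forecast of -26.0 kcal/mol for the reaction energy in electronic energy between the separate, relaxed molecules of the two sides at ωB97M-V/def2-TZVP//B3LYP-D3(BJ)/def2-SVP in the gas phase lies 8.7 kcal/mol over the calculated value.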